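`CC/[CH:8]=[N+:1](/C)[O-:6].N#CC[CH:2]=[CH2:4]`

Five atoms make up the ring in which the bonds change at the saddle point: C8, N1 and O6 from one molecule, C2 and C4 from the other. The first molecule is `CC/[CH:8]=[N+:1](/C)[O-:6]`. In it C8 carries an ethyl group and is drawn with a double bond to N1, N1 carries a methyl group and a formal positive charge, and O6 carries the formal negative charge. The second molecule is `N#CC[CH:2]=[CH2:4]`, a terminal alkene in which C4 is the methylene end and C2 bears the cyanomethyl group.

Going to the product `CC[C@@H:8]1[N:1](C)[O:6][C@@H:2](CC#N)[CH2:4]1`, two new bonds are needed. C8-C4 forms, and O6-C2 forms. C8-N1 drops to a single bond, and C4-C2 drops to a single bond as well. The formal charges on N1 and O6 are gone in the product, which is a saturated five-membered heterocycle with the ethyl group and the cyanomethyl group on two of its carbon atoms. The approach located in the calculation is the endo one.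

For somebody planning this cycloaddition, the question is how high the hill is between the two starting molecules and the product. A second question comes with it. How does the answer look when the energy is taken at another level, with all structures kept as they are? Before any energy, the convention: the level is B3LYP-D3(BJ)/def2-SVP in the gas phase and the energies are given in electronic energy, unless something else is named; a barrier is counted from the separated molecules. The saddle point and the minima on both sides were optimised at that level only, and every other level is a single point on those structures.

Now the barriers. At the geometry's own level the calculation finds a barrier of 6.7 kcal/mol in electronic energy above the separated molecules at B3LYP-D3(BJ)/def2-SVP in the gas phase. With the other basis set and the dispersion term kept, the same structures show a barrier of 6.1 kcal/mol in electronic energy above the separated molecules at B3LYP-D3(BJ)/6-31G(d)//B3LYP-D3(BJ)/def2-SVP in the gas phase. Next comes a barrier of 15.3 kcal/mol in electronic energy above the separated molecules at B3LYP/def2-SVP//B3LYP-D3(BJ)/def2-SVP in the gas phase. The fourth value is a barrier of 14.8 kcal/mol in electronic energy above the separated molecules at B3LYP/6-31G(d)//B3LYP-D3(BJ)/def2-SVP in the gas phase.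

What about the energy of the whole reaction? At the geometry's own level there is a reaction energy in electronic energy between the separate, relaxed molecules of the two sides at B3LYP-D3(BJ)/def2-SVP in the gas phase that comes to -32.0 kcal/mol. The second level has a reaction energy in electronic energy between the separate, relaxed molecules of the two sides at B3LYP-D3(BJ)/6-31G(d)//B3LYP-D3(BJ)/def2-SVP in the gas phase that comes to -34.0 kcal/mol. The third yields a reaction energy in electronic energy between the separate, relaxed molecules of the two sides at B3LYP/def2-SVP//B3LYP-D3(BJ)/def2-SVP in the gas phase that comes to -25.3 kcal/mol. The last one returns a reaction energy in electronic energy between the separate, relaxed molecules of the two sides at B3LYP/6-31G(d)//B3LYP-D3(BJ)/def2-SVP in the gas phase that comes to -27.3 kcal/mol.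

How do the barriers stand against the value of the geometry's own level? For the change of basis set alone, going from B3LYP-D3(BJ)/def2-SVP to B3LYP-D3(BJ)/6-31G(d)//B3LYP-D3(BJ)/def2-SVP, in electronic energy in the gas phase, moves the barrier, counted from the separated molecules, by 0.6 kcal/mol, which counts as about the same. As for the dispersion term by itself, at B3LYP-D3(BJ)/def2-SVP, in electronic energy, the D3(BJ) dispersion term lowers the barrier, counted from the separated molecules, by 8.7 kcal/mol. For the last level, going from B3LYP-D3(BJ)/def2-SVP to B3LYP/6-31G(d)//B3LYP-D3(BJ)/def2-SVP, in electronic energy in the gas phase, raises the barrier, counted from the separated molecules, by 8.1 kcal/mol.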